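How far along its path does the saddle point of this step lie, and where does that place the step among the steps of its class?

At the reactant end of the path, before any bond has started to change, the two partners are the sulfide `C=C[S:2]C` and the peracid `C[C:7](=[O:1])[O:4][OH:9]`. The reaction as drawn is `C=C[S:2]C.C[C:7](=[O:1])[O:4][OH:9]>>C=C[S@:2](C)=[O:9].C[C:7]([OH:1])=[O:4]`. The step drawn here, read from left to right, is an oxidation of a sulfide or thiophene at sulfur by a peracid.

In the sulfide, S2 carries two carbon groups, a methyl group and a vinyl group, and both stay on it through the step. The carbon-carbon double bond of the vinyl group is drawn the same on both sides of the arrow. In the peracid, the chain of reacting atoms runs from C7 through O4 and O9 to H9. C7 bears a methyl group, is double-bonded to O1 and single-bonded to O4. O4 is joined to O9, and O9 carries H9.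

The answer starts from what has to change to reach the products. Two bonds form: S2-O9 forms and joins the sulfur to the peroxide oxygen that carries the hydrogen, and H9-O1 forms and places that hydrogen on the carbonyl oxygen. Two bonds break: O9-O4 breaks, and the peroxide link is gone; O9-H9 breaks as well, and O9 is left bonded to sulfur alone. Two further bonds change their order inside the acid unit: O4-C7 rises to a double bond, and C7-O1 drops to a single bond. So O1 ends as the hydroxyl oxygen, and O4 ends as the new carbonyl oxygen.

On the product side, S2 carries O9, the methyl group and the vinyl group in the sulfoxide `C=C[S@:2](C)=[O:9]`, which is drawn with a defined configuration at sulfur. The rest of the peracid is the carboxylic acid `C[C:7](=[O:4])[OH:1]`, in which C7 keeps its methyl group. All six bond changes belong to the same step, and the atoms they touch are S2, O1, O4, O9, H9 and C7. Next to these atoms stand the methyl and vinyl groups on S2 and the methyl group on C7.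

How far a bond has come means the share that it has made of its change in Wiberg bond order between the path's two ends; energies are electronic, at B3LYP-D3(BJ)/def2-SVP, in the gas phase, counted from the complex of the two partners. This step's barrier is 17.1 kcal/mol and its reaction energy -39.1 kcal/mol. The saddle point has S2-O9 at 2.06 Å (bond order 0.48), H9-O1 at 1.61 Å (bond order 0.16), O9-H9 at 1.01 Å (bond order 0.70) and O9-O4 at 1.89 Å (bond order 0.45). There the four forming and breaking bonds have come 32% of their way on the mean; in its class, 74 steps computed alike, the median is 26% and eight of ten lie between 22% and 32%: this step lies at the upper edge of that span, within a point of its end. Of these steps the half with a reaction energy of -41.7 kcal/mol or under has its saddle points at a median of 24%, the other half at 28%: in this class the bonds have come less far at the saddle points of the more downhill steps; this step is of the less downhill half. The 116 classes computed alike, cut in three by their median reaction energies: in the most downhill third (-107.7 kcal/mol to -31.9 kcal/mol) the classes' saddle points lie at a median of 27%, in the middle third at 40%, in the third at the uphill end (-6.0 kcal/mol to +37.8 kcal/mol) at 51%; this step's class, at -41.7 kcal/mol, is of the first third; for related steps textbooks know this direction, the more downhill the earlier the saddle point, as the Hammond postulate. In this step's class the bonds have come within 6 points of the class's median in eight of ten or more of the steps: so much to allow for on a next step of the class; less far the more downhill that next step is. Oxidised sulfur needs a larger basis than def2-SVP. For steps of this kind the more reliable ωB97M-V/def2-TZVP puts the reaction energy about 10 kcal/mol lower than B3LYP-D3(BJ)/def2-SVP does, which would make it about -49 kcal/mol for this step. At ωB97M-V/def2-TZVP the median reaction energy for this step's class would be about -52 kcal/mol in place of -41.7 kcal/mol.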